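Student: In `COc1cccc([C:8]#[N+:5][S-:3])c1.C[C:6]#[C:1]Br>>COc1cccc(-[c:8]2[n:5][s:3][c:1](Br)[c:6]2C)c1`, how high is the barrier, and what does the transition state look like?

Tutor: The forecaster pictured a linear dipole adding across a triple bond to close a five-membered ring. As drawn, from left to right, this step is a 1,3-dipolar cycloaddition of a nitrile sulfide to an alkyne. Partner A is `COc1cccc([C:8]#[N+:5][S-:3])c1`, which bears S3, N5 and C8, and partner B is `C[C:6]#[C:1]Br`, which bears C1 and C6.

Let us read the drawing slowly. In partner A the chain runs from S3 through N5 to C8, with a positive charge drawn on N5 and a negative one on S3. C8 carries the benzene ring with its methoxy group. In partner B a triple bond joins C6, which carries the methyl group, to C1, which carries the bromine. Two bonds form, C8-C6 and S3-C1, so S3, N5, C8, C6 and C1 end up as the five atoms of the new ring.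

Now follow the reasoning made from these structures alone. The forecaster reasoned that nothing would break, so the whole cost would lie in bending the two linear partners into the ring. It reasoned that bringing two molecules together should add a penalty on top. The forecaster judged the alkyne to be activated (probably a mistake, since a methyl group and a bromine give little or no activation), and it reasoned that these costs would set the barrier. For the transition state, the forecaster expected C8-C6 to be the shorter of the two forming bonds. It reasoned that S3-C1 would stay long, since a finished sulfur-carbon bond would be longer anyway. Each bond was thought to be stretched by a similar fraction relative to its final length. The forecaster concluded that the transition state would be central.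

Keep those expectations in mind, and we will go through the calculation one item at a time. Begin with the two molecules apart. The calculation places the HOMO of partner A at -5.7 eV at B3LYP-D3(BJ)/def2-SVP and the LUMO of partner A at -1.9 eV at B3LYP-D3(BJ)/def2-SVP. Partner B has the HOMO of partner B at -6.9 eV at B3LYP-D3(BJ)/def2-SVP and the LUMO of partner B at 0.3 eV at B3LYP-D3(BJ)/def2-SVP. The gap from the HOMO of partner A to the LUMO of partner B at B3LYP-D3(BJ)/def2-SVP, 6.0 eV, is larger than the gap from the HOMO of partner B to the LUMO of partner A at B3LYP-D3(BJ)/def2-SVP, 5.0 eV.

Next, bring the molecules together. The path runs in one stage, and its saddle point carries a single imaginary frequency of 363i cm-1. The optimised structure has C8-C6 at 2.42 Å at the transition state. The forecast of 2.25 Å for C8-C6 was 0.17 Å too short. On the sulfur side, the same structure shows S3-C1 at 2.63 Å. The forecast of 2.55 Å for S3-C1 was 0.08 Å too short, which counts as a hit. For scale, the path ends with C8-C6 at 1.45 Å at the product end of the path and S3-C1 at 1.73 Å.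

Lengths are one way of looking at this structure, and the bonding itself is another. The charges are IAO charges and the bond orders are of Wiberg's kind, in the IAO basis, at B3LYP-D3(BJ)/def2-SVP. The two new bonds show a C8-C6 bond order of 0.19 at the transition state and an S3-C1 bond order of 0.24. Beside them stand a C8-N5 bond order of 2.19 and a C6-C1 bond order of 2.53. Put as progress, C8-C6 has covered 16% of the way to its product bond order, and S3-C1 has covered 21% of the way to its product bond order. S3-C1 and C8-C6 are about equally far along at the transition state. As for the motion across the saddle point, of the stretching of the two forming bonds in the imaginary mode, C8-C6 makes up 69%, and of the stretching of the two forming bonds in the imaginary mode, S3-C1 makes up 31%. Charge passes between the two molecules as well: partner A has given up 0.10 e of charge at the transition state, and partner B has taken up 0.10 e of charge at the transition state. The two forming bonds have made 18% of their change in bond order on average at the transition state. On the position of this saddle point along the path, the blind forecast that the transition state would be central does not hold: the transition state is early.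

Energies come last, and you asked about them directly. What follows is free energy (low modes after Grimme, 1 atm) at ωB97M-V/def2-TZVP on geometries from B3LYP-D3(BJ)/def2-SVP in the gas phase wherever nothing else is named, with each barrier counted from the separated molecules. Across the whole step, the calculation arrives at a reaction energy of -69.6 kcal/mol in free energy (low modes after Grimme, 1 atm) between the separate, relaxed molecules of the two sides at ωB97M-V/def2-TZVP//B3LYP-D3(BJ)/def2-SVP in the gas phase. The climb to the transition state comes out as a barrier of 27.4 kcal/mol in free energy (low modes after Grimme, 1 atm) above the separated molecules at ωB97M-V/def2-TZVP//B3LYP-D3(BJ)/def2-SVP in the gas phase. The blind forecast of 27.0 kcal/mol for the barrier in free energy (low modes after Grimme, 1 atm) above the separated molecules at ωB97M-V/def2-TZVP//B3LYP-D3(BJ)/def2-SVP in the gas phase was 0.4 kcal/mol too low, which counts as a hit.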